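Student: How close can somebody come to this transition state who sees only the drawn structures and no number at all?

Begin with what the forecaster could see. It had the two reactants, `[O-:2][NH+:1]=[CH2:5]` and `C=[CH2:4]`, and the single product, `C=[CH:4][O:2][NH:1][CH3:5]`. It was told which bonds change and how the calculation would be done. It saw no energy, no distance and no bond order.

The drawn structures say this much to anyone. C4-O2 forms and C5-H4 forms, while C4-H4 breaks. The hydrogen H4 is bonded to C4 in the reactant and to C5 in the product. The reacting atoms C4, O2, N1, C5 and H4 make a ring of five atoms at the transition state.

Now the forecaster's reasoning. The forecaster argued that a ring of five atoms would force the hydrogen to be handed over at a tight angle. It reasoned that the vinylic bond to H4 should be among the strongest bonds between carbon and hydrogen. The forecaster thought that nothing in the alkene would weaken that bond. In the forecaster's view the oxygen would suit C4 and C5 would suit the hydrogen, but it judged that the tight ring and the strong bond should outweigh this. A very high barrier was therefore expected.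

For the geometry the forecaster reasoned that a strong bond would break while a weaker one would form. The hydrogen was expected to sit closer to C4 than to C5 at the saddle point. The forecaster held that the exchange of bonds should release energy, and it thought that this would keep the transition state from resembling the product despite the barrier. On balance it expected a central transition state.

Next, what the calculation gives, geometry before energy. At the saddle point it finds 1.56 Å for C5-H4 and 1.76 Å for C4-O2 and 1.26 Å for C4-H4 at the transition state. A word on definitions: bond orders are Wiberg bond orders in the IAO basis and charges are IAO charges, at B3LYP-D3(BJ)/def2-SVP on the data set's geometries. The hydrogen is held by a C4-H4 bond order of 0.61 at the transition state and a C5-H4 bond order of 0.34, and the calculation gives the new bond to oxygen a C4-O2 bond order of 0.58. On how far the two bonds to hydrogen have come: C4-H4 stands at 37% of its change in bond order, and C5-H4 stands at 36% of its change in bond order. For the bond to oxygen, C4-O2 stands at 55% of its change in bond order. Over the set, the three forming and breaking bonds have made 42% of their change in bond order on average.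

For the energies a convention is needed: the level is B3LYP-D3/TZVP in the gas phase and the energies are given in electronic energy, unless something else is named; a barrier is counted from the separate reactants, each as the data set optimised it on its own. The energies are the RGD1 data set's own, at B3LYP-D3/TZVP; the set assigned the saddle point to this reaction with a trained classifier and reports no path followed from it at a DFT level; bond orders and charges are ours, at B3LYP-D3(BJ)/def2-SVP on the data set's geometries. The calculation gives a 46.8 kcal/mol barrier in electronic energy at B3LYP-D3/TZVP in the gas phase (above the separate reactants, each as the data set optimised it on its own). Between the two sides it gives a reaction energy of -17.4 kcal/mol in electronic energy at B3LYP-D3/TZVP in the gas phase (between the molecules of the two sides, each as the data set optimised it on its own). For the way back it gives a reverse barrier of 64.2 kcal/mol in electronic energy at B3LYP-D3/TZVP in the gas phase (above the product as the data set optimised it on its own).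

Now the verdicts, guess by guess. On the height: the blind forecast of 45.0 kcal/mol for the barrier in electronic energy at B3LYP-D3/TZVP in the gas phase (above the separate reactants, each as the data set optimised it on its own) came out 1.8 kcal/mol too low, which counts as a hit. On the bond that forms to hydrogen: the blind forecast of 1.45 Å for C5-H4 at the transition state came out 0.11 Å too short, which counts as a hit. On the bond that breaks: the forecast of 1.35 Å for C4-H4 came out 0.09 Å too long, which counts as a hit. On the look of the saddle point: the blind forecast that the transition state would be central holds: the saddle point is central.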